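`C[C@:7]1(c2cc(F)cc(F)c2)[CH:9]=[CH:3][CH2:5]1`

The one bond that has to be broken is C7-C5, in the reaction `C[C@:7]1(c2cc(F)cc(F)c2)[CH:9]=[CH:3][CH2:5]1>>C/[C:7](c1cc(F)cc(F)c1)=[CH:9]/[CH:3]=[CH2:5]`. As drawn, from left to right, this step is an electrocyclic ring opening of a cyclobutene.

The reactant is a single molecule, and its one carbocycle beyond the aryl ring has four members, all carbon. Read around that ring, the atoms run C7, C9, C3, C5, with C5 linked back to C7. C9 and C3 share the double bond of the ring, while C7-C5 and C3-C5 are drawn as single bonds. C7 carries no hydrogen: beyond its two ring bonds it bears a methyl group and a difluorophenyl group, whose two fluorine atoms stand meta to the bond to C7. C7 is also drawn as a stereocentre of one defined configuration. C9 and C3 each bear one hydrogen, and C5 is a methylene carbon with two hydrogens, so the methyl and aryl groups are the only substituents on the four reacting carbons.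

C7-C5 breaks, and the ring opens. C7-C9 rises to a double bond, C3-C5 rises to a double bond, and C9-C3 drops to a single bond. The product is an open-chain conjugated diene, with C9-C3 as the single bond between its two double bonds. C5 is now a methylene end, and C7 ceases to be a stereocentre, keeping its methyl and aryl groups on the new double bond. That double bond is drawn with a defined geometry, the aryl group cis to C3 and the methyl group trans to it.

The geometries come from B3LYP-D3(BJ)/def2-SVP; the barriers, electronic energies in the gas phase, count from the reactant at its lowest located minimum. Between B3LYP-D3(BJ)/def2-SVP and B3LYP-D3(BJ)/def2-TZVP this step's barrier moves by -1.7 kcal/mol: from 32.8 kcal/mol to 31.1 kcal/mol. Over 208 steps of the class, computed alike, that change has a median of -2.1 kcal/mol; its middle eight tenths run from -2.4 kcal/mol to -1.6 kcal/mol: this step lies inside that span. What to allow for on a next step of this class computed alike: 0.5 kcal/mol around the barrier at B3LYP-D3(BJ)/def2-SVP with the class's median added, as in eight of ten or more of these steps. For this step the sum is 30.7 kcal/mol and the barrier at B3LYP-D3(BJ)/def2-TZVP 31.1 kcal/mol: 0.4 kcal/mol apart, within the allowance.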